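`FC(F)(F)[C:2]1=[C:1](Oc2ccccc2)[C@@H:3]2CC[C@H:4]1[C:9]2=[O:6]>>[O+:6]#[C-:9].FC(F)(F)[C:2]1=[CH:4]CC[CH:3]=[C:1]1Oc1ccccc1`

`Fc1cccc([C:1]2=[C:2](C(F)(F)F)[C@@H:4]3CC[C@H:3]2[C:9]3=[O:6])c1>>[O+:6]#[C-:9].Fc1cccc([C:1]2=[CH:3]CC[CH:4]=[C:2]2C(F)(F)F)c1`

The two reactions shown share their class: either one, taken from left to right as drawn, is a cheletropic loss of carbon monoxide from a cyclic ketone to a diene.

The two reactants differ at a single position: C1 bears a phenoxy group, bound through its oxygen atom, in the phenoxy member and a 3-fluorophenyl group, bound through a ring carbon, in the 3-fluorophenyl member. On the left-hand side of each reaction stands one molecule, a bridged bicyclic ketone. Its six-membered carbon ring holds C1, C2, C3 and C4 along with two methylene carbons, and the carbonyl carbon C9 spans C3 and C4 as a one-atom bridge. On the right-hand side stand two molecules: carbon monoxide, made up of C9 and O6, and a diene with a six-membered carbon ring. In both members, C3-C9 and C4-C9 are gone from the right-hand side. C1-C2 is double on the left-hand side and single on the right-hand side. C3-C1 and C2-C4 are single on the left-hand side and double on the right-hand side, and C9-O6, double in the ketone, is triple in carbon monoxide. The changed group sits on C1 on each side, an atom whose bonds change: C1 is doubly bonded to C2 on the left-hand side and to C3 on the right-hand side. C1 is also the direct neighbour of C3, which carries C9 on the left-hand side.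

Structures are not part of the comparison: reactants and products are those optimised at B3LYP-D3(BJ)/def2-SVP for both levels; reaction energies are ranked with their signs, the more negative being the lower, and not ranked at 1.0 kcal/mol or less apart; what is compared throughout is the electronic reaction energy in the gas phase; both reaction energies are defined alike: the difference between the separate, relaxed molecules of the two sides, with the left-hand side subtracted. For the reaction energy at B3LYP-D3(BJ)/def2-SVP the calculation returns 10.4 kcal/mol for the phenoxy member and 12.6 kcal/mol for the 3-fluorophenyl member, so that the phenoxy member lies 2.2 kcal/mol lower. The phenoxy member's reaction energy at ωB97M-V/def2-TZVP amounts to 6.1 kcal/mol, the 3-fluorophenyl member's to 8.1 kcal/mol, so that the phenoxy member lies 2.0 kcal/mol lower. Run the 3-fluorophenyl member's reaction forwards and the phenoxy member's backwards, on paper: the energy of that exchange is the 3-fluorophenyl member's reaction energy less the phenoxy member's. As the level changes, the phenoxy member's reaction energy shifts by -4.3 kcal/mol, the 3-fluorophenyl member's by -4.5 kcal/mol; the difference between the two changes by 0.2 kcal/mol, from +2.2 kcal/mol to +2.0 kcal/mol. Within the class (320 counted pairs from 264 reactions), one reaction energy shifts by 4.5 kcal/mol and a pair's difference by 0.5 kcal/mol (median sizes); in eight pairs out of ten the difference changes by 1.1 kcal/mol at most; of 192 pairs with a lower member at B3LYP-D3(BJ)/def2-SVP, that member is still the lower at ωB97M-V/def2-TZVP in 148, the other one in none, and the call is too close in 44; this pair is part of that count. If a further pair from the class is to be judged, the difference at B3LYP-D3(BJ)/def2-SVP is kept as the estimate at ωB97M-V/def2-TZVP, with 1.1 kcal/mol either way covering eight cases out of ten; the lower member stays the lower in 148 of 192 pairs that can be ranked; the 0.5 kcal/mol of a difference compares with 4.5 kcal/mol for a reaction energy on its own: at least double; whether either level is right in itself, these counts do not say. In this pair the difference changes by 0.2 kcal/mol, within the rule's 1.1 kcal/mol; the phenoxy member stays the lower member, at B3LYP-D3(BJ)/def2-SVP and at ωB97M-V/def2-TZVP.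

How often such an estimate holds was counted on some computed cases of the class; for further cases it may hold less often.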